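`C[NH:7][C:8](=O)[O:2][CH2:5]C`

Which bonds among C5, N7, C8 and O2 have to be made and broken in this step, `C[NH:7][C:8](=O)[O:2][CH2:5]C>>C[NH:7][CH2:5]C.O=[C:8]=[O:2]`? A carbon-nitrogen bond forms, a carbon-nitrogen bond breaks, a carbon-oxygen bond breaks and a carbon-oxygen single bond becomes a double bond: this step and the other members of its class, steps that start from one molecule, taken from two public data sets and computed anew, share this pattern of bonds. The sorting looks at the changing bonds and at which of them share an atom, at nothing beyond in the molecule; the members hold up to 10 non-hydrogen atoms.

What do you have at the start? The reactant is ethyl methylcarbamate, a single open-chain molecule. Its carbonyl carbon C8 has three neighbours: the carbonyl oxygen, N7 and O2. N7 bears a methyl group and one hydrogen. O2 bridges C8 and C5. C5 is the methylene carbon of the ethyl group, with two hydrogens and a methyl group on it. Now take the bonds one at a time, as you read them off the two sides of the drawing. C5-N7 forms. C5-O2 breaks. C8-N7 breaks. C8-O2 rises to a double bond. Which atoms make up the ring at the saddle point? C5, O2, C8 and N7, a ring of four atoms. And what comes out? You get two molecules: ethylmethylamine, whose N7 now bears the ethyl group through the new C5-N7 bond, and carbon dioxide, whose C8 bears O2 and the other oxygen by double bonds.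

Counted from the minimum at the reactant end of the path: electronic energies, gas phase, geometries from B3LYP-D3(BJ)/def2-SVP throughout. This step's barrier reads 65.4 kcal/mol at B3LYP-D3(BJ)/def2-SVP and 67.5 kcal/mol at ωB97M-V/def2-TZVP, a move by +2.1 kcal/mol. The 128 steps of its class computed alike show +1.0 kcal/mol in the median for that change, eight of ten between -1.4 kcal/mol and +4.9 kcal/mol: this step lies inside that span. The class moves by +1.0 kcal/mol in the median, by less than its allowance; on a single step the median may help or not; the barrier at ωB97M-V/def2-TZVP of a next step computed alike is estimated by its barrier at B3LYP-D3(BJ)/def2-SVP with the class's median added, give or take 3.9 kcal/mol: the sum lay that near in eight of ten or more of the steps counted. With nothing added this step's barriers at B3LYP-D3(BJ)/def2-SVP and at ωB97M-V/def2-TZVP lie 2.1 kcal/mol apart; with the median added the sum reads 66.4 kcal/mol and misses by 1.1 kcal/mol: within the allowance. This step is itself among the 128 steps counted.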